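In `[O:5]=[CH2:4].C=[C:2](C)[O:7]N(C)C>>C=[C:2](C)[O:5][CH2:4][O:7]N(C)C`, the bonds to be made are C4-O7 and C2-O5, and the bond to be broken is C2-O7. A class here gathers steps in which the same bonds change; in this step two carbon-oxygen bonds form, a carbon-oxygen bond breaks and a carbon-oxygen double bond becomes a single bond; its fellow members are steps that start from two molecules, from a public data set, recomputed here. Membership goes by the changing bonds and by which of them share an atom, not by what else the molecules bear; the largest member has 10 non-hydrogen atoms.

Formaldehyde, `[CH2:4]=[O:5]`, brings C4 and O5: C4 bears two hydrogens, O5 bears nothing else, and a double bond joins the two. The other molecule, `C=[C:2](C)[O:7]N(C)C`, brings C2 and O7. C2 carries a methylene end through a carbon-carbon double bond, a methyl group, and O7 through a single bond, and it has no hydrogen of its own. O7 links C2 to a nitrogen atom, and that nitrogen bears two methyl groups. Each molecule gives one carbon and one oxygen to the reacting set of four atoms. At the saddle point C2, O7, C4 and O5 form a ring of four atoms. C4-O5 drops to a single bond in the same step. In the product, `C=[C:2](C)[O:5][CH2:4][O:7]N(C)C`, O5 is new on C2 in the place of O7, and C4 is a methylene carbon with single bonds to O5 and O7, which gives a chain running from C2 through O5 and C4 to O7 and on to the nitrogen.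

Both barriers are electronic energies in the gas phase, counted from the separated molecules, on geometries from B3LYP-D3(BJ)/def2-SVP. -5.6 kcal/mol: by so much this step's barrier moves from B3LYP/def2-SVP, 63.2 kcal/mol, to B3LYP-D3(BJ)/def2-SVP, 57.6 kcal/mol. Over 102 steps of the class, computed alike, that change has a median of -4.5 kcal/mol; its middle eight tenths run from -6.0 kcal/mol to -3.7 kcal/mol: this step lies inside that span. An estimate for a next step of the class computed alike: its barrier at B3LYP/def2-SVP and the class's median on top, 1.5 kcal/mol either way, for the barrier at B3LYP-D3(BJ)/def2-SVP; eight of ten or more of the counted steps bear that out. Left as it stands, this step's 63.2 kcal/mol at B3LYP/def2-SVP lies 5.6 kcal/mol from its barrier at B3LYP-D3(BJ)/def2-SVP; the sum with the median, 58.7 kcal/mol, is 1.1 kcal/mol off, within the allowance. This step belongs to the 102 steps counted.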